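The bonds to be made and broken lie in `C[N:5]1C[C:9]1(O)[CH:4]=[C:1]=[NH:8]>>[H]/[N:8]=[C:1]1/[CH:4]=[C:9](O)C[N:5]1C`: N5-C1 forms and N5-C9 breaks. A class here gathers steps in which the same bonds change; in this step a carbon-nitrogen bond forms, a carbon-nitrogen bond breaks, a carbon-carbon single bond becomes a double bond and a carbon-carbon double bond becomes a single bond; its fellow members are steps that start from one molecule, from two public data sets, recomputed here. For the class it counts which bonds change and which of them share an atom, nothing else in the molecule; no member has more than 9 non-hydrogen atoms. The reactant is built on a three-membered ring of N5, C9 and a methylene carbon. N5 carries a methyl group, and C9 carries a hydroxyl group and an open chain of C4, C1 and N8. That chain is cumulated: C4 bears one hydrogen and is doubly bonded to C1, C1 is doubly bonded to N8, and N8 bears one hydrogen. C1 is the central carbon of the chain and stands two bonds from C9, with C4 between them. The molecule is neutral, and no atom carries a formal charge. C1-C4 drops to a single bond and C9-C4 rises to a double bond. At the saddle point N5, C9, C4 and C1 form a four-membered ring, and N8 lies outside it. The product holds a new five-membered ring of N5, C1, C4, C9 and the methylene carbon. In it C1 bears N5, C4 and the exocyclic N8, and C9 is a hydroxyl-bearing alkene carbon. One level throughout, B3LYP-D3(BJ)/def2-SVP, gas phase, geometries and harmonic frequencies included; in this class one molecule passes through the saddle point; each barrier is taken from the minimum at the reactant end of the path. The zero-point energy is the vibrational energy left at absolute zero; the saddle point's share less the starting point's is added to the electronic barrier. This step has an electronic barrier of 27.6 kcal/mol; with zero-point energy it stands at 27.0 kcal/mol: a correction of -0.6 kcal/mol. 165 of this class's steps give a median correction of -1.8 kcal/mol; their middle four fifths span -2.9 kcal/mol to -1.1 kcal/mol; the step told here lies over that range. Taking 1.8 kcal/mol off the electronic barrier of each of these steps gave the one with zero-point energy to within 1.1 kcal/mol in at least four cases in five: the margin to keep. On this step the rule predicts 25.8 kcal/mol, the calculation finds 27.0 kcal/mol, 1.2 kcal/mol away, outside the margin.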